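Bonds to track in `CC(C)(C)[C:9](/[CH:2]=[CH:7]\[CH:5]=[CH2:6])=[C:8]=O>>CC(C)(C)[C:9]1=[CH:2][CH:7]=[CH:5][CH2:6][C:8]1=O`: C8-C6 is the new bond, closing the chain on itself, and nothing is drawn as breaking. The rest is a reshuffling of bond orders. C9-C2 rises to a double bond, and C7-C5 rises to a double bond too. C8-C9 drops to a single bond, C2-C7 drops to a single bond, and C5-C6 drops to a single bond. Reading round the chain: the terminal methylene carbon C6 is the atom that reaches the ketene carbon C8, which keeps its oxygen and ends as the carbonyl carbon. C9 carries the tert-butyl group on both sides of the arrow. Counting atoms in the product gives a six-membered ring with one carbonyl group and two carbon-carbon double bonds.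

As drawn, from left to right, this step is a six-electron ring closure of a dienylketene to a cyclohexa-2,4-dienone.

Open points for later me: how high is the barrier of this closure? From which starting point is it counted? How far does the number move when the same geometries go to other functionals and basis sets? What does a continuum solvent do to it? And where does the step end in energy?

Every answer below belongs to one and the same saddle point. Convention for these notes: the level is ωB97M-V/def2-TZVP//B3LYP-D3(BJ)/def2-SVP in the gas phase and the energies are given in electronic energy, unless something else is named; a barrier is counted from the reactant at its lowest located minimum. The headline figure for the closure is a barrier of 14.6 kcal/mol in electronic energy above the reactant at its lowest located minimum at ωB97M-V/def2-TZVP//B3LYP-D3(BJ)/def2-SVP in the gas phase.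

Starting point next. Only one molecule takes part here, with a single reactant to count from. The minimum at the reactant end of the path is a starting point of its own. Counted from there, the same saddle point has a barrier of 11.6 kcal/mol in electronic energy above the minimum at the reactant end of the path at ωB97M-V/def2-TZVP//B3LYP-D3(BJ)/def2-SVP in the gas phase.

Now the level of theory, with the structures left alone. With the saddle point and the minima on both sides kept as optimised at B3LYP-D3(BJ)/def2-SVP, the barrier in electronic energy above the reactant at its lowest located minimum in the gas phase comes to 11.6 kcal/mol at B3LYP-D3(BJ)/def2-SVP, 13.1 kcal/mol at B3LYP-D3(BJ)/def2-TZVP, 11.8 kcal/mol at PBE0-D3(BJ)/def2-TZVP, 13.9 kcal/mol at ωB97X-D/def2-SVP and 14.6 kcal/mol at ωB97M-V/def2-TZVP. Keeping the functional and changing the basis set, going from B3LYP-D3(BJ)/def2-SVP to B3LYP-D3(BJ)/def2-TZVP//B3LYP-D3(BJ)/def2-SVP, in electronic energy in the gas phase, raises the barrier, counted from the reactant at its lowest located minimum, by 1.5 kcal/mol. Changing the functional as well, going from B3LYP-D3(BJ)/def2-SVP to PBE0-D3(BJ)/def2-TZVP//B3LYP-D3(BJ)/def2-SVP, in electronic energy in the gas phase, moves the barrier, counted from the reactant at its lowest located minimum, by 0.2 kcal/mol, which counts as about the same. With the third functional, on the original basis set, going from B3LYP-D3(BJ)/def2-SVP to ωB97X-D/def2-SVP//B3LYP-D3(BJ)/def2-SVP, in electronic energy in the gas phase, raises the barrier, counted from the reactant at its lowest located minimum, by 2.3 kcal/mol.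

Continuum solvent comes last. For acetonitrile, going from the gas phase to a conductor-like polarizable continuum model of acetonitrile at B3LYP-D3(BJ)/def2-SVP, in electronic energy, moves the barrier, counted from the reactant at its lowest located minimum, by 0.2 kcal/mol, which counts as about the same, and going from the gas phase to the SMD (solvation model based on density) continuum model of acetonitrile at B3LYP-D3(BJ)/def2-SVP, in electronic energy, moves the barrier, counted from the reactant at its lowest located minimum, by 0.5 kcal/mol, which counts as about the same. For toluene, going from the gas phase to a conductor-like polarizable continuum model of toluene at B3LYP-D3(BJ)/def2-SVP, in electronic energy, moves the barrier, counted from the reactant at its lowest located minimum, by 0.1 kcal/mol, which counts as about the same, and going from the gas phase to the SMD (solvation model based on density) continuum model of toluene at B3LYP-D3(BJ)/def2-SVP, in electronic energy, moves the barrier, counted from the reactant at its lowest located minimum, by 0.3 kcal/mol, which counts as about the same.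

Now for where the step leads. The path ends with a reaction energy in electronic energy between the minima at the two ends of the path at B3LYP-D3(BJ)/def2-SVP in the gas phase that comes to -31.9 kcal/mol. The step ends with a reaction energy in electronic energy between the minima at the two ends of the path at ωB97M-V/def2-TZVP//B3LYP-D3(BJ)/def2-SVP in the gas phase that comes to -31.4 kcal/mol.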